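Look at what hangs on the reacting atoms in `CC[S:2]/[C:3](=[N:5]\C)[C:9](C)=[C:7]=[O:6]>>CC[S:2][C:7]([C:9](C)=[C:3]=[N:5]C)=[O:6]`. On the left, C3 carries an ethyl group through sulfur S2, a double bond to N5 with its methyl group, and a single bond to C9. C9 carries a methyl group and a double bond to C7, and C7 ends in O6. On the right, S2 stands on C7, the carbon that still holds O6, and C9 is doubly bonded to C3.

As drawn, from left to right, this step is a 1,3-shift that turns an imidoylketene into an oxoketenimine.

The sulfur leaves one carbon and arrives at another, with C9 between them. S2-C7 forms and S2-C3 breaks. C3-C9 rises to a double bond, and C9-C7 drops to a single bond. Anyone planning to make either compound has plain questions here. How high is the barrier to this shift? How far does that figure differ from one level of theory to another? And what energy separates the two sides?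

The saddle point and the minima on both sides were optimised at B3LYP-D3(BJ)/def2-SVP, and every other level named below is a single point on those geometries. What follows is electronic energy at B3LYP-D3(BJ)/def2-SVP in the gas phase wherever nothing else is named, with each barrier counted from the reactant at its lowest located minimum. Carrying the sulfur across from C3 to C7 takes a barrier of 10.8 kcal/mol in electronic energy above the reactant at its lowest located minimum at B3LYP-D3(BJ)/def2-SVP in the gas phase.

The single points open with a barrier of 10.2 kcal/mol in electronic energy above the reactant at its lowest located minimum at B3LYP-D3(BJ)/def2-TZVP//B3LYP-D3(BJ)/def2-SVP in the gas phase. The next one carries a barrier of 10.1 kcal/mol in electronic energy above the reactant at its lowest located minimum at PBE0-D3(BJ)/def2-SVP//B3LYP-D3(BJ)/def2-SVP in the gas phase. Then comes a barrier of 15.4 kcal/mol in electronic energy above the reactant at its lowest located minimum at M06-2X/def2-TZVP//B3LYP-D3(BJ)/def2-SVP in the gas phase. The round closes with a barrier of 14.2 kcal/mol in electronic energy above the reactant at its lowest located minimum at ωB97X-D/6-311+G(d,p)//B3LYP-D3(BJ)/def2-SVP in the gas phase.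

Now the energy between the two sides, the imidoylketene on the left and the oxoketenimine on the right. The level of the geometry puts down a reaction energy of -5.4 kcal/mol in electronic energy between the separate, relaxed molecules of the two sides at B3LYP-D3(BJ)/def2-SVP in the gas phase. The same pair of molecules has a reaction energy of -6.0 kcal/mol in electronic energy between the separate, relaxed molecules of the two sides at B3LYP-D3(BJ)/def2-TZVP//B3LYP-D3(BJ)/def2-SVP in the gas phase. Next stands a reaction energy of -4.9 kcal/mol in electronic energy between the separate, relaxed molecules of the two sides at PBE0-D3(BJ)/def2-SVP//B3LYP-D3(BJ)/def2-SVP in the gas phase. Then comes a reaction energy of -5.5 kcal/mol in electronic energy between the separate, relaxed molecules of the two sides at M06-2X/def2-TZVP//B3LYP-D3(BJ)/def2-SVP in the gas phase. The round ends on a reaction energy of -4.7 kcal/mol in electronic energy between the separate, relaxed molecules of the two sides at ωB97X-D/6-311+G(d,p)//B3LYP-D3(BJ)/def2-SVP in the gas phase.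

Back to the barrier, with each single point set beside the level of the geometry. Taking the levels in the same order, in electronic energy in the gas phase, the change from B3LYP-D3(BJ)/def2-SVP to B3LYP-D3(BJ)/def2-TZVP//B3LYP-D3(BJ)/def2-SVP moves the barrier, counted from the reactant at its lowest located minimum, by 0.6 kcal/mol, which counts as about the same. For the next one, in electronic energy in the gas phase, the change from B3LYP-D3(BJ)/def2-SVP to PBE0-D3(BJ)/def2-SVP//B3LYP-D3(BJ)/def2-SVP moves the barrier, counted from the reactant at its lowest located minimum, by 0.7 kcal/mol, which counts as about the same. Then, in electronic energy in the gas phase, the change from B3LYP-D3(BJ)/def2-SVP to M06-2X/def2-TZVP//B3LYP-D3(BJ)/def2-SVP raises the barrier, counted from the reactant at its lowest located minimum, by 4.6 kcal/mol. And to close the round, in electronic energy in the gas phase, the change from B3LYP-D3(BJ)/def2-SVP to ωB97X-D/6-311+G(d,p)//B3LYP-D3(BJ)/def2-SVP raises the barrier, counted from the reactant at its lowest located minimum, by 3.4 kcal/mol.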